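`[N-:9]=[N+:6]=[O:1].COC(OC)[CH:5]=[CH2:7]>>COC(OC)[C@@H:5]1[N:9]=[N:6][O:1][CH2:7]1`

`[N-:9]=[N+:6]=[O:1].C1CC1[CH:5]=[CH2:7]>>C1CC1[C@@H:5]1[N:9]=[N:6][O:1][CH2:7]1`

As drawn, from left to right, either reaction is a 1,3-dipolar cycloaddition of nitrous oxide to an alkene.

The single change between the two structures is the group on C5: the dimethoxymethyl member carries there a carbon bearing one hydrogen and two methoxy groups, and the cyclopropyl member carries a three-membered carbon ring, joined through one of its ring carbons. The rest of the drawing is the same in both. Nitrous oxide is a three-atom chain with N9 at one end, N6 in the middle and O1 at the other end, drawn with a positive formal charge on N6 and a negative one on N9. Its partner is a terminal alkene: C7 is the methylene end, and C5 is the alkene carbon holding one hydrogen and the group. Two bonds form: O1-C7 and N9-C5. No bond breaks outright as drawn. O1-N6 drops to a single bond, and C7-C5 drops to a single bond. The group sits directly on C5, an atom that takes up a new bond, and its own bonds stay as drawn. Each product is a five-membered ring running C5, N9, N6, O1, C7 and back to C5, with a double bond between N9 and N6 and no formal charges. C5 is a stereocentre in the product, drawn with one configuration.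

No structure is optimised anew in the solvent model: the geometries are the gas-phase ones; two barriers that lie 1.0 kcal/mol or less apart count as too close to call; the zero of both barriers is the separated molecules; the kind of energy and the level stay the same throughout: electronic energy, at B3LYP-D3(BJ)/def2-SVP.

In the gas phase the calculation gives 22.4 kcal/mol for the dimethoxymethyl member and 24.8 kcal/mol for the cyclopropyl member, a gap of 2.4 kcal/mol with the dimethoxymethyl member as the lower.

The dimethoxymethyl member comes to a barrier of 22.7 kcal/mol in a conductor-like polarizable continuum model of toluene, the cyclopropyl member to one of 24.9 kcal/mol: the two lie 2.2 kcal/mol apart, and the dimethoxymethyl member has the lower barrier.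

The barriers move by +0.3 kcal/mol for the dimethoxymethyl member and by +0.1 kcal/mol for the cyclopropyl member between the gas phase and the conductor-like model of toluene: the gap (the cyclopropyl member's barrier less the dimethoxymethyl member's) goes from +2.4 kcal/mol to +2.2 kcal/mol and so moves by 0.2 kcal/mol.

Across 214 counted pairs of 201 reactions in this class, a single barrier moves by a median of 0.2 kcal/mol, the gap of a pair by a median of 0.2 kcal/mol, signs left aside; eight of ten gaps stay within 0.5 kcal/mol; among the 120 pairs with a called gap in the gas phase the order is the same in the conductor-like model of toluene for 114, the other way round for none and too close to call for 6; this pair is among those counted.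

Where a further pair of the class comes in, what the gap is in the gas phase serves as the estimate in the conductor-like model of toluene, and eight of ten stay within 0.5 kcal/mol of that; the barriers themselves move no further in this class: 0.2 kcal/mol in the median against 0.2 kcal/mol; how true the continuum model is lies outside these numbers.

For this pair the gap's move is 0.2 kcal/mol: within the 0.5 kcal/mol that covers eight cases of ten; the order of the two holds, with the dimethoxymethyl member the lower in the gas phase as in the conductor-like model of toluene.

How often such an estimate holds was counted on some computed cases of the class; for further cases it may hold less often.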